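What do people mean by "the barrier" of a step, when one and the same saddle point gets quoted as several different numbers?

Let us begin with the bonds in `CC(=O)/[CH:9]=[N+:3](/C)[O-:1].CCC[C:2]#[N:4]>>CCC[C:2]1=[N:4][C@H:9](C(C)=O)[N:3](C)[O:1]1`: C9-N4 and O1-C2 are the new bonds. C9-N3 drops to a single bond, and N4-C2 is drawn triple on the left and double on the right. The product carries a ring of five atoms: O1, C2, N4, C9 and N3.

The step drawn here, read from left to right, is a 1,3-dipolar cycloaddition of a nitrone to a cyano group.

Now you can put your question in parts. How high does the saddle point stand above the starting molecules? How far does that number move when the kind of energy changes? And how far does it move when the zero of the count changes?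

We need a convention to stand on: unless something else is named, an energy here is an electronic energy at ωB97M-V/def2-TZVP on geometries from B3LYP-D3(BJ)/def2-SVP in the gas phase and a barrier is counted from the separated molecules. Read that way, the calculation gives the step a barrier of 15.0 kcal/mol at ωB97M-V/def2-TZVP//B3LYP-D3(BJ)/def2-SVP in the gas phase, in electronic energy, above the separated molecules.

Let us now walk through the kinds of energy one at a time, keeping the same zero. Zero-point energy comes in next, and the step has a barrier of 16.0 kcal/mol at ωB97M-V/def2-TZVP//B3LYP-D3(BJ)/def2-SVP in the gas phase, in electronic energy with zero-point energy, above the separated molecules. The enthalpy of activation is the difference in enthalpy between the transition state and the starting point: the heat taken up in reaching the saddle point at constant pressure. Next comes a barrier of 15.5 kcal/mol at ωB97M-V/def2-TZVP//B3LYP-D3(BJ)/def2-SVP in the gas phase, in enthalpy, above the separated molecules. With free energy the step carries a barrier of 28.6 kcal/mol at ωB97M-V/def2-TZVP//B3LYP-D3(BJ)/def2-SVP in the gas phase, in free energy (harmonic, 1 atm), above the separated molecules. The treatment of low modes is the next choice, and it gives a barrier of 29.5 kcal/mol at ωB97M-V/def2-TZVP//B3LYP-D3(BJ)/def2-SVP in the gas phase, in free energy (low modes after Grimme, 1 atm), above the separated molecules. The standard state is the last choice on this walk. Harmonic modes at the other standard state give a barrier of 26.7 kcal/mol at ωB97M-V/def2-TZVP//B3LYP-D3(BJ)/def2-SVP in the gas phase, in free energy (harmonic, 1 M), above the separated molecules. With the low modes treated after Grimme, the step has a barrier of 27.6 kcal/mol at ωB97M-V/def2-TZVP//B3LYP-D3(BJ)/def2-SVP in the gas phase, in free energy (low modes after Grimme, 1 M), above the separated molecules.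

Up to now every count began at the separated molecules. The two partners can also meet in a complex, and that minimum at the reactant end of the path is a starting point of its own. Counted from there, the step has a barrier of 21.9 kcal/mol at ωB97M-V/def2-TZVP//B3LYP-D3(BJ)/def2-SVP in the gas phase, in electronic energy, above the complex of the two partners. From the same complex, the free-energy count gives a barrier of 24.7 kcal/mol at ωB97M-V/def2-TZVP//B3LYP-D3(BJ)/def2-SVP in the gas phase, in free energy (harmonic, 1 atm), above the complex of the two partners.

How far apart do the two zeros lie? Counted from the complex of the two partners the barrier in electronic energy at B3LYP-D3(BJ)/def2-SVP in the gas phase is 9.4 kcal/mol higher than counted from the separated molecules. The depth of the complex is no sharp number here: in a double-zeta basis close partners borrow each other's basis functions, and that lowers both the complex and the transition state by a few kcal/mol against the separated molecules.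

Where does the step lead? It ends at the ring of `CCCC1=N[C@H](C(C)=O)N(C)O1`. The step has a reaction energy of -18.7 kcal/mol at ωB97M-V/def2-TZVP//B3LYP-D3(BJ)/def2-SVP in the gas phase, in electronic energy, between the minima at the two ends of the path. The same path has a reaction energy of -12.9 kcal/mol at B3LYP-D3(BJ)/def2-SVP in the gas phase, in electronic energy, between the minima at the two ends of the path.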